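In the reaction `O=[C:3]1[O:5][CH2:2][C@@H:7]1O>>O[CH:7]=[CH2:2].O=[C:3]=[O:5]`, the hydroxyl group stands on C7, and C7 is bonded directly to the carbonyl carbon C3. A carbon-carbon bond breaks, a carbon-oxygen bond breaks, a carbon-carbon single bond becomes a double bond and a carbon-oxygen single bond becomes a double bond: this pattern the step shares with the other members of its class, steps that start from one molecule, all from two public data sets, all recomputed at one level. Of a structure only the changing bonds, and which of them have an atom in common, decide on membership; 9 non-hydrogen atoms is the largest member's size. The reactant `O=[C:3]1[O:5][CH2:2][C@@H:7]1O` is a beta-lactone, a cyclic ester whose ring of four atoms runs from C3 through O5, C2 and C7 and back to C3. C3 carries the exocyclic carbonyl oxygen and is singly bonded to the ring oxygen O5; these atoms form the ester group. C2 is a methylene carbon between O5 and C7. C7 bears one hydrogen besides the hydroxyl group and is the one stereocentre of the molecule. Two bonds of the ring break: C7-C3 and C2-O5, which share no atom. The other two ring bonds each gain double-bond character: C7-C2 rises to a double bond and O5-C3 rises to a double bond. The products are vinyl alcohol `[CH2:2]=[CH:7]O`, whose new double bond joins C7, bearing the hydroxyl group and one hydrogen, to the terminal methylene carbon C2, and carbon dioxide `O=[C:3]=[O:5]`, in which C3 bears two double bonds to oxygen, one of them to O5. The two barriers are taken from the minimum at the reactant end of the path; one level serves throughout, B3LYP-D3(BJ)/def2-SVP in the gas phase, for geometries and harmonic frequencies too; in this class one molecule passes through the saddle point. A barrier with zero-point energy is the electronic barrier plus the change in the energy that vibrations retain at absolute zero. -2.7 kcal/mol: that is the correction of this step, whose barrier is 38.4 kcal/mol in electronic energy and 35.7 kcal/mol with zero-point energy. Among 90 steps of this class the correction runs from -4.0 kcal/mol to -2.4 kcal/mol in four cases of five, with -3.1 kcal/mol as its median; the step told here lies inside that range. With 3.1 kcal/mol taken off, the electronic barrier met the barrier with zero-point energy within 0.9 kcal/mol in at least four of five counted steps; the same serves for a further step of the class. On this step the rule predicts 35.3 kcal/mol, the calculation finds 35.7 kcal/mol, 0.4 kcal/mol away, inside the margin.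

How often such an estimate holds was counted on some computed cases of the class; for further cases it may hold less often.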